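The ring of atoms in which the bonds change has four members at the saddle point of this reaction: `C[NH:6]N.C[CH2:2][C:3](=O)O>>C[CH3:2].C[N:6](N)[C:3](=O)O`. In this step, as in every member of its class, a carbon-hydrogen bond forms, a carbon-nitrogen bond forms, a carbon-carbon bond breaks and a hydrogen-nitrogen bond breaks; the members are steps that start from two molecules, all from a public data set and recomputed here. The class takes in which changing bonds share an atom and leaves out all else in a structure; in size the members go up to 10 non-hydrogen atoms.

The four members of that ring at the saddle point are C2, C3, N6 and H6. One reactant, `C[NH:6]N`, is methylhydrazine, a chain of two nitrogen atoms with a methyl group on one of them. That substituted nitrogen is N6: besides the methyl group it carries the amino group and H6, its one hydrogen. The other reactant, `C[CH2:2][C:3](=O)O`, is propanoic acid. Its carboxyl carbon is C3, which has a double bond to one oxygen, a single bond to a hydroxyl oxygen and a single bond to C2. The methylene carbon C2 carries a methyl group and two hydrogens of its own. Neither molecule has a formal charge as drawn. Two bonds break, N6-H6 and C2-C3, and two bonds form, C2-H6 and C3-N6. One product is ethane, `C[CH3:2]`, in which C2 bears the former H6 in place of C3. The other, `C[N:6](N)[C:3](=O)O`, is a carbamic acid, in which N6 bears C3 in place of H6.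

In this class two molecules meet at the saddle point; level, geometries and harmonic frequencies: B3LYP-D3(BJ)/def2-SVP; ideal gases, 298.15 K, 1 atm each; barriers count from the separated molecules. A Gibbs free energy of activation adds to the electronic barrier the changes in zero-point energy, thermal enthalpy and, times minus the temperature, entropy. This step's barrier goes from 65.5 kcal/mol in electronic energy to 74.8 kcal/mol in free energy: by +9.3 kcal/mol. Taken alone the entropy term amounts to +12.0 kcal/mol; joining two freely moving molecules into one unit at the saddle point trades translation and rotation for vibration. 88 steps of the class are counted: their median correction is +9.7 kcal/mol, and four of five run from +8.3 kcal/mol to +11.2 kcal/mol; this step's correction lies inside that range. Adding 9.7 kcal/mol to the electronic barrier of each of these steps gave the one in free energy to within 1.5 kcal/mol in at least four cases in five: the margin to keep. Checked on this step itself: 75.2 kcal/mol from the rule, 74.8 kcal/mol from the calculation, a distance of 0.4 kcal/mol, inside the margin. B3LYP-D3(BJ)/def2-SVP puts this step's electronic barrier too low: on the same geometries ωB97M-V/def2-TZVP gives 72.8 kcal/mol.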